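`C[c:2]1[cH:4][cH:7]c(=O)o[cH:5]1.O=[N+]([O-])c1ccc([C:1]#[CH:8])cc1>>C[C:2]1=[CH:4][C@H:7]2C(=O)O[C@@H:5]1[CH:8]=[C:1]2c1ccc([N+](=O)[O-])cc1`

`C[c:2]1[cH:4][cH:7]c(=O)o[cH:5]1.CC(C)(C)[C:1]#[CH:8]>>CC(C)(C)[C:1]1=[CH:8][C@H:5]2OC(=O)[C@@H:7]1[CH:4]=[C:2]2C`

The two reactions drawn here belong to one class: read from left to right, each is a Diels-Alder reaction of a 2-pyrone with an alkyne.

The single change between the two structures is the group on C1: a 4-nitrophenyl group in the 4-nitrophenyl member, a tert-butyl group in the tert-butyl member. The pyrone is the same molecule in both, a six-membered ring of five carbons and one oxygen. Going round it: C7, then the carbonyl carbon, the ring oxygen, C5, C2 with its methyl group, C4, and back to C7. The diene runs from C7 through C4 and C2 to C5, with double bonds drawn at C7-C4 and C2-C5. The alkyne is terminal: C8 carries a hydrogen and C1 carries the group. In the 4-nitrophenyl member, that group is a benzene ring with a nitro group on the carbon opposite the alkyne. In the tert-butyl member, it is a quaternary carbon bearing three methyl groups. Note for later: the changed group sits directly on a reacting atom, as C1 gains a bond.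

In both reactions, C7-C1 forms and C5-C8 forms, and no bond breaks as drawn. C7-C4 drops to a single bond, C2-C5 drops to a single bond, C4-C2 rises to a double bond, and C1-C8 drops to a double bond. Each product is a bicyclic lactone: a six-membered carbon ring spanned by an ester bridge. That bridge links C7 and C5, with the group still on C1 and the methyl group still on C2.

Electronic energy and the gas phase apply to every barrier here; either member's barrier starts from the separated molecules; one set of geometries, from B3LYP-D3(BJ)/def2-SVP, serves both levels; at 1.0 kcal/mol or less a gap counts as too close to call.

For the 4-nitrophenyl member the barrier at M06-2X/def2-TZVP is 22.5 kcal/mol, for the tert-butyl member it is 23.7 kcal/mol: the two lie 1.2 kcal/mol apart, and the 4-nitrophenyl member has the lower barrier.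

The 4-nitrophenyl member's barrier stands at 22.3 kcal/mol and the tert-butyl member's at 23.2 kcal/mol at ωB97M-V/def2-TZVP; with 0.9 kcal/mol between the two, the barriers are too close to call.

Between M06-2X/def2-TZVP and ωB97M-V/def2-TZVP the two barriers move by -0.2 kcal/mol (the 4-nitrophenyl member) and -0.5 kcal/mol (the tert-butyl member): the gap (the tert-butyl member's barrier less the 4-nitrophenyl member's) goes from +1.2 kcal/mol to +0.9 kcal/mol and so moves by 0.3 kcal/mol.

Over 533 counted pairs, made of 315 reactions of this class, by size, the median move is 0.5 kcal/mol for a barrier and 0.3 kcal/mol for a gap, and eight gaps of ten move by 0.6 kcal/mol or less; 319 of the pairs have a gap that is called at M06-2X/def2-TZVP: at ωB97M-V/def2-TZVP the order is kept in 273 of these, turned round in none and too close to call in 46; this pair is among those counted.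

If a further pair of this class is in question, the gap at ωB97M-V/def2-TZVP is usually found within 0.6 kcal/mol of the gap at M06-2X/def2-TZVP; against a gap's 0.3 kcal/mol, a barrier's own median move is 0.5 kcal/mol: more, but not twice as much; these numbers are on the change of level alone, not on how true either level is.

This pair's gap moves by 0.3 kcal/mol, within the allowance of 0.6 kcal/mol; and the order that is called at M06-2X/def2-TZVP cannot be called at ωB97M-V/def2-TZVP.

How often such an estimate holds was counted on some computed cases of the class; for further cases it may hold less often.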